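Start with what is drawn: `COC[N:4]=[N+:8]=[N-:6].CC(=O)[C:1](C)=[CH2:3]>>COC[N:4]1[N:8]=[N:6][CH2:3][C@:1]1(C)C(C)=O`. N4 carries a methoxymethyl group, N6 is the terminal nitrogen of the azide, and N8 stands between the two. On the alkene, C1 carries a methyl group and an acetyl group, while C3 is a methylene end. The step drawn here, read from left to right, is a 1,3-dipolar cycloaddition of an azide to an alkene.

What must change? The bonds N4-C1 and N6-C3 form, and these close a ring of five atoms in the product. C1-C3 drops to a single bond, and N4-N8 drops to a single bond. At the saddle point the reacting atoms form a ring of five atoms, and the carbonyl of the acetyl group is s-trans to the reacting C1-C3 double bond.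

Which structures does any energy belong to? The saddle point and the minima on both sides were optimised at B3LYP-D3(BJ)/def2-SVP, and each other level here is a single point on those geometries. Two things have to be known before a barrier can be quoted. How high is it at the level of the geometry? How far does the number differ at other levels on the same structures? Unless something else is named, barriers are counted from the separated molecules and given in electronic energy, in the gas phase, at B3LYP-D3(BJ)/def2-SVP.

Take the dispersion term first: at B3LYP-D3(BJ)/def2-SVP, in electronic energy, the D3(BJ) dispersion term lowers the barrier, counted from the separated molecules, by 8.8 kcal/mol. What of another basis set with the same functional? In electronic energy in the gas phase, the change from B3LYP-D3(BJ)/def2-SVP to B3LYP-D3(BJ)/6-31G(d)//B3LYP-D3(BJ)/def2-SVP moves the barrier, counted from the separated molecules, by 0.6 kcal/mol: the two values count as about the same. What of a second functional on the original basis set? In electronic energy in the gas phase, the change from B3LYP-D3(BJ)/def2-SVP to ωB97X-D/def2-SVP//B3LYP-D3(BJ)/def2-SVP raises the barrier, counted from the separated molecules, by 3.8 kcal/mol. And that second functional on another basis set? In electronic energy in the gas phase, the change from B3LYP-D3(BJ)/def2-SVP to ωB97X-D/def2-TZVP//B3LYP-D3(BJ)/def2-SVP raises the barrier, counted from the separated molecules, by 8.6 kcal/mol. What of a third functional with its own basis set? In electronic energy in the gas phase, the change from B3LYP-D3(BJ)/def2-SVP to M06-2X/6-311+G(d,p)//B3LYP-D3(BJ)/def2-SVP raises the barrier, counted from the separated molecules, by 5.8 kcal/mol.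

That leaves the barriers themselves, in the same order. The level of the geometry has a barrier of 11.2 kcal/mol at B3LYP-D3(BJ)/def2-SVP in the gas phase, in electronic energy, above the separated molecules. Beside it stands a barrier of 20.0 kcal/mol at B3LYP/def2-SVP//B3LYP-D3(BJ)/def2-SVP in the gas phase, in electronic energy, above the separated molecules. The calculation gives a barrier of 10.6 kcal/mol at B3LYP-D3(BJ)/6-31G(d)//B3LYP-D3(BJ)/def2-SVP in the gas phase, in electronic energy, above the separated molecules. The second functional brings a barrier of 15.0 kcal/mol at ωB97X-D/def2-SVP//B3LYP-D3(BJ)/def2-SVP in the gas phase, in electronic energy, above the separated molecules. On its other basis set there is a barrier of 19.8 kcal/mol at ωB97X-D/def2-TZVP//B3LYP-D3(BJ)/def2-SVP in the gas phase, in electronic energy, above the separated molecules. The third functional brings a barrier of 17.0 kcal/mol at M06-2X/6-311+G(d,p)//B3LYP-D3(BJ)/def2-SVP in the gas phase, in electronic energy, above the separated molecules.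

What separates the two ends of the step? The level of the geometry has a reaction energy of -27.7 kcal/mol at B3LYP-D3(BJ)/def2-SVP in the gas phase, in electronic energy, between the separate, relaxed molecules of the two sides. Beside it stands a reaction energy of -18.7 kcal/mol at B3LYP/def2-SVP//B3LYP-D3(BJ)/def2-SVP in the gas phase, in electronic energy, between the separate, relaxed molecules of the two sides. Next comes a reaction energy of -28.3 kcal/mol at B3LYP-D3(BJ)/6-31G(d)//B3LYP-D3(BJ)/def2-SVP in the gas phase, in electronic energy, between the separate, relaxed molecules of the two sides. The second functional brings a reaction energy of -35.1 kcal/mol at ωB97X-D/def2-SVP//B3LYP-D3(BJ)/def2-SVP in the gas phase, in electronic energy, between the separate, relaxed molecules of the two sides. On its other basis set there is a reaction energy of -27.3 kcal/mol at ωB97X-D/def2-TZVP//B3LYP-D3(BJ)/def2-SVP in the gas phase, in electronic energy, between the separate, relaxed molecules of the two sides. The third functional brings a reaction energy of -31.1 kcal/mol at M06-2X/6-311+G(d,p)//B3LYP-D3(BJ)/def2-SVP in the gas phase, in electronic energy, between the separate, relaxed molecules of the two sides.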